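In `[N-:9]=[N+:8]=[O:4].O=C(OCc1ccccc1)[CH:2]=[CH2:3]>>O=C(OCc1ccccc1)[C@@H:2]1[O:4][N:8]=[N:9][CH2:3]1`, the groups at the reacting carbons can be read off the drawing: C2 bears one hydrogen and the carbonyl carbon of a benzyl ester, while C3 is a methylene end with two hydrogens and no substituent. The step drawn here, read from left to right, is a 1,3-dipolar cycloaddition of nitrous oxide to an alkene. Nitrous oxide is an open chain of three atoms with N8 in the middle, N9 at one end and O4 at the other. As drawn, N8 carries a formal positive charge, N9 a formal negative charge and O4 none, and a double bond links N8 to each neighbour. The alkene is the benzyl ester of acrylic acid: its double bond is C2-C3, and the ester carbonyl carbon stands directly on C2, with the ester oxygen linked through a methylene group to a phenyl ring. None of the bonds of the ester group changes in this step. Two bonds form: O4-C2 joins the oxygen end of nitrous oxide to the ester-bearing carbon, and N9-C3 joins its nitrogen end to the methylene end of the alkene. O4-N8 drops to a single bond, and C2-C3 drops to a single bond. At the saddle point the reacting atoms O4, N8, N9, C3 and C2 form a ring of five atoms, and the ester carbonyl group there is s-cis to the reacting C2-C3 double bond. The product holds a new ring of five atoms, closed by O4-C2 and N9-C3, in which N8 and N9 are joined by a double bond and carry no formal charge. C2 now bears O4, C3, the ester group and one hydrogen, and it is the one stereocentre drawn; C3 bears N9, C2 and its two hydrogens.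

Gas phase, electronic energies, barriers from the separated molecules; the geometries come from B3LYP-D3(BJ)/def2-SVP. The barrier of this step: 23.1 kcal/mol at B3LYP-D3(BJ)/def2-SVP; 26.3 kcal/mol at B3LYP-D3(BJ)/def2-TZVP; the move, +3.2 kcal/mol. For that change the class's median is +3.5 kcal/mol over 75 steps computed alike; eight of ten lie between +3.0 kcal/mol and +4.0 kcal/mol; this step lies inside that span. What to allow for on a next step of this class computed alike: 0.5 kcal/mol around the barrier at B3LYP-D3(BJ)/def2-SVP with the class's median added, as in eight of ten or more of these steps. For this step too the sum came within the allowance: 26.6 kcal/mol, 0.3 kcal/mol from its barrier at B3LYP-D3(BJ)/def2-TZVP.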